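Acetyl member: `CC(=O)[N-:9]/[N+:7](C)=[N:3]/C.C/[CH:8]=[CH:2]/[N+](=O)[O-]>>CC(=O)[N:9]1[N:7](C)[N:3](C)[C@@H:2]([N+](=O)[O-])[C@@H:8]1C`

Trifluoroacetyl member: `C/[N:3]=[N+:7](\C)[N-:9]C(=O)C(F)(F)F.C/[CH:8]=[CH:2]/[N+](=O)[O-]>>C[N:3]1[N:7](C)[N:9](C(=O)C(F)(F)F)[C@@H:8](C)[C@@H:2]1[N+](=O)[O-]`

The pair shown is made of two reactions of a single class: from left to right as drawn, a 1,3-dipolar cycloaddition of an azimine to an alkene each time.

Same in both: the left-hand side holds the alkene, with the nitro group on C2 and a methyl group on C8, plus the azimine chain N3, N7, N9, with a methyl group each on N3 and N7. On that chain N3 is double-bonded to N7, N7 carries the formal plus and N9 the formal minus.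

The right-hand side of each reaction is one molecule with a single five-membered ring. Reading round it: N9, N7, N3, C2, C8, then back to N9. Two bonds form, in both members alike: N3-C2 forms, and N9-C8 forms. N3-N7 drops to a single bond. C2-C8 drops to a single bond. The formal charges on N7 and N9 are gone.

Now the one change: the acyl group on N9. The acetyl member has a methyl group on the carbonyl carbon, and the trifluoroacetyl member has a trifluoromethyl group there. On the left-hand side the acyl group stands directly on N9, an atom whose bonds change. On the right-hand side it stands on N9 too, now a ring atom bonded to N7 and C8. The carbonyl carbon sits between N9 and the three fluorines, which stand on the next carbon out.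

The reaction energies compared are electronic ones, from the single level B3LYP-D3(BJ)/def2-SVP; both reaction energies are defined alike: the difference between the separate, relaxed molecules of the two sides, with the left-hand side subtracted; reactants and products keep their gas-phase structures, and the solvent model is applied to these in a single-point calculation; lower means further towards the negative; at 1.0 kcal/mol or less apart, two reaction energies are too close to call.

In the gas phase, -47.9 kcal/mol is computed as the reaction energy of the acetyl member, -45.6 kcal/mol as that of the trifluoroacetyl member; the two differ by 2.3 kcal/mol, with the acetyl member the lower.

For the reaction energy in a conductor-like polarizable continuum model of acetonitrile the calculation returns -41.0 kcal/mol for the acetyl member and -36.4 kcal/mol for the trifluoroacetyl member; the difference comes to 4.6 kcal/mol, and the lower value belongs to the acetyl member.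

Run the trifluoroacetyl member's reaction forwards and the acetyl member's backwards, on paper: the energy of that exchange is the trifluoroacetyl member's reaction energy less the acetyl member's.

As the medium changes, the acetyl member's reaction energy shifts by +6.9 kcal/mol, the trifluoroacetyl member's by +9.2 kcal/mol; the difference reads +2.3 kcal/mol in the gas phase and +4.6 kcal/mol in the conductor-like model of acetonitrile and so changes by 2.3 kcal/mol.

For 289 pairs from 214 reactions of the class, signs aside, the median is 6.1 kcal/mol for a reaction energy's shift and 1.0 kcal/mol for a difference's change, and 1.7 kcal/mol bounds the change in eight pairs out of ten; of 224 pairs with a lower member in the gas phase, that member is still the lower in the conductor-like model of acetonitrile in 193, the other one in 1, and the call is too close in 30; this pair was itself counted.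

Looking ahead to the next pair of this class, the difference in the conductor-like model of acetonitrile can be put equal to the one in the gas phase, a rule that is off by 1.7 kcal/mol or less eight times out of ten; the lower member stays the lower in 193 of 224 pairs that can be ranked; one reaction energy alone shifts by 6.1 kcal/mol in the median, at least double the 1.0 kcal/mol of a difference; agreement between the two settings is counted; the accuracy of the continuum model is a separate matter.

The rule, applied to this pair, misses by 2.3 kcal/mol, outside the 1.7 kcal/mol allowed; in the gas phase as in the conductor-like model of acetonitrile, the lower reaction energy belongs to the acetyl member.

How often such an estimate holds was counted on some computed cases of the class; for further cases it may hold less often.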